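One partner, `Fc1ccccc1[C:9]#[N+:3][S-:8]`, has a phenyl ring with an ortho fluorine on C9; C9 is triply bonded to N3, which bears a formal positive charge, and N3 is joined to S8, which bears a formal negative charge. The other partner, `C[C:4]#[C:1]C=O`, has a methyl group on C4 and an aldehyde group on C1, with the triple bond C4-C1 between them. The step as drawn is `Fc1ccccc1[C:9]#[N+:3][S-:8].C[C:4]#[C:1]C=O>>C[c:4]1[c:9](-c2ccccc2F)[n:3][s:8][c:1]1C=O`. The new bonds are C9-C4 and S8-C1. The product, `Cc1c(-c2ccccc2F)nsc1C=O`, holds a five-membered ring with nitrogen bonded to sulfur.

As drawn, from left to right, this step is a 1,3-dipolar cycloaddition of a nitrile sulfide to an alkyne.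

From the structures one would expect the aldehyde to pull electron density out of the triple bond. The forecaster reasoned that this match between the partners would ease the climb. The forecaster argued that two pi bonds would be traded for two sigma bonds. It reasoned that the fragile nitrile sulfide would be consumed and that an aromatic ring would be created. Both changes should make the reaction energy strongly negative.

How high is the climb? Unless something else is named, an energy here is an electronic energy at ωB97M-V/def2-TZVP on geometries from B3LYP-D3(BJ)/def2-SVP in the gas phase, and a barrier is counted from the separated molecules. The calculation arrives at a barrier in electronic energy above the separated molecules at ωB97M-V/def2-TZVP//B3LYP-D3(BJ)/def2-SVP in the gas phase that comes to 10.1 kcal/mol. The blind forecast of 10.0 kcal/mol for the barrier in electronic energy above the separated molecules at ωB97M-V/def2-TZVP//B3LYP-D3(BJ)/def2-SVP in the gas phase lies 0.1 kcal/mol under the calculated value and counts as a hit.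

With the saddle point and the minima on both sides kept as optimised at B3LYP-D3(BJ)/def2-SVP, the barrier in electronic energy above the separated molecules in the gas phase comes to 5.9 kcal/mol at B3LYP-D3(BJ)/def2-SVP, 6.1 kcal/mol at B3LYP-D3(BJ)/6-31G(d), 10.5 kcal/mol at M06-2X/6-31G(d), 12.7 kcal/mol at ωB97X-D/def2-TZVP and 10.1 kcal/mol at ωB97M-V/def2-TZVP. Each shift below is counted against the level of the geometries. In one comparison, going from B3LYP-D3(BJ)/def2-SVP to B3LYP-D3(BJ)/6-31G(d)//B3LYP-D3(BJ)/def2-SVP, in electronic energy in the gas phase, moves the barrier, counted from the separated molecules, by 0.2 kcal/mol, which counts as about the same. With the functional exchanged as well, going from B3LYP-D3(BJ)/def2-SVP to M06-2X/6-31G(d)//B3LYP-D3(BJ)/def2-SVP, in electronic energy in the gas phase, raises the barrier, counted from the separated molecules, by 4.6 kcal/mol. In a third comparison, going from B3LYP-D3(BJ)/def2-SVP to ωB97X-D/def2-TZVP//B3LYP-D3(BJ)/def2-SVP, in electronic energy in the gas phase, raises the barrier, counted from the separated molecules, by 6.8 kcal/mol.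

The last variation concerns the medium, again at the level of the geometries. Going from the gas phase to a conductor-like polarizable continuum model of acetonitrile at B3LYP-D3(BJ)/def2-SVP, in electronic energy, raises the barrier, counted from the separated molecules, by 2.0 kcal/mol. A second continuum treatment of that solvent follows: going from the gas phase to the SMD (solvation model based on density) continuum model of acetonitrile at B3LYP-D3(BJ)/def2-SVP, in electronic energy, raises the barrier, counted from the separated molecules, by 2.9 kcal/mol. For a different solvent, going from the gas phase to the SMD (solvation model based on density) continuum model of toluene at B3LYP-D3(BJ)/def2-SVP, in electronic energy, raises the barrier, counted from the separated molecules, by 2.5 kcal/mol.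

What remains is where the step leads. The path has a reaction energy in electronic energy between the minima at the two ends of the path at ωB97M-V/def2-TZVP//B3LYP-D3(BJ)/def2-SVP in the gas phase that comes to -78.7 kcal/mol. The level of the geometries gives a reaction energy in electronic energy between the minima at the two ends of the path at B3LYP-D3(BJ)/def2-SVP in the gas phase that comes to -69.2 kcal/mol. The full step has a reaction energy in electronic energy between the separate, relaxed molecules of the two sides at ωB97M-V/def2-TZVP//B3LYP-D3(BJ)/def2-SVP in the gas phase that comes to -86.4 kcal/mol. The blind forecast of -72.0 kcal/mol for the reaction energy in electronic energy between the separate, relaxed molecules of the two sides at ωB97M-V/def2-TZVP//B3LYP-D3(BJ)/def2-SVP in the gas phase lies 14.4 kcal/mol over the calculated value.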